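What does "the barrier" of this step actually mean, when it can be quoted as several numbers?

Let us start with the structures as drawn: `c1coc([C:9]([C:5]2=[C:3]([CH3:2])CCC2)=[O:6])c1>>c1coc(/[C:9](=[C:5]2\CCC[C:3]2=[CH2:2])[OH:6])c1`. On the left, C9 is a carbonyl carbon, double-bonded to O6, and it carries a furan ring and C5. C5 is joined by a double bond to C3. Both atoms belong to a carbon ring. That ring has five atoms. C3 carries a methyl group, whose carbon is C2, and one of the hydrogens on C2 is named H2.

On the right, the former H2 is bonded to O6, and C9 carries a hydroxyl group. H2-O6 forms and H2-C2 breaks. C2-C3 rises to a double bond, and C3-C5 drops to a single bond. C5-C9 rises to a double bond, and C9-O6 drops to a single bond. C2 ends up as a methylene end on C3.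

The step drawn here, read from left to right, is a [1,5] sigmatropic shift of hydrogen from a methyl group, cis to the carbonyl group, to the oxygen of an enone or enal, giving a dienol.

Three questions now lie open. How high is the saddle point between the two ends? From which point is that height counted? And what becomes of the number when the method changes while the structures stay as they are?

First the convention: here the level is ωB97M-V/def2-TZVP//B3LYP-D3(BJ)/def2-SVP in the gas phase, energies are told in electronic energy and a barrier is measured from the reactant at its lowest located minimum, save where something else is named. The calculation gives this step a barrier of 31.9 kcal/mol above the reactant at its lowest located minimum, in electronic energy at ωB97M-V/def2-TZVP//B3LYP-D3(BJ)/def2-SVP in the gas phase.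

Now for the starting point. One molecule takes part here, so the count begins at a minimum of that molecule. Which other point can serve as the start? The same saddle point also has a barrier of 31.9 kcal/mol above the minimum at the reactant end of the path, in electronic energy at ωB97M-V/def2-TZVP//B3LYP-D3(BJ)/def2-SVP in the gas phase.

Next, hold the structures and change the method. Keeping the structures of the saddle point and of the minima on both sides as B3LYP-D3(BJ)/def2-SVP gave them, the barrier in electronic energy above the reactant at its lowest located minimum in the gas phase is 28.5 kcal/mol at B3LYP-D3(BJ)/def2-SVP, 29.8 kcal/mol at B3LYP-D3(BJ)/def2-TZVP, 31.1 kcal/mol at M06-2X/def2-TZVP, 32.4 kcal/mol at ωB97X-D/6-311+G(d,p) and 31.9 kcal/mol at ωB97M-V/def2-TZVP.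

Each of these can also be set against the level that supplied the geometries. With the same functional and the larger basis, from B3LYP-D3(BJ)/def2-SVP to B3LYP-D3(BJ)/def2-TZVP//B3LYP-D3(BJ)/def2-SVP the barrier, counted from the reactant at its lowest located minimum, rises by 1.3 kcal/mol; both barriers are in electronic energy in the gas phase. The second comparison changes the functional as well: from B3LYP-D3(BJ)/def2-SVP to M06-2X/def2-TZVP//B3LYP-D3(BJ)/def2-SVP the barrier, counted from the reactant at its lowest located minimum, rises by 2.6 kcal/mol; both barriers are in electronic energy in the gas phase. The third comparison is this one: from B3LYP-D3(BJ)/def2-SVP to ωB97X-D/6-311+G(d,p)//B3LYP-D3(BJ)/def2-SVP the barrier, counted from the reactant at its lowest located minimum, rises by 3.9 kcal/mol; both barriers are in electronic energy in the gas phase.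

Where does the step lead? The path ends at the dienol on the right of the arrow. The geometry's own level gives a reaction energy that comes to 12.6 kcal/mol between the minima at the two ends of the path, in electronic energy at B3LYP-D3(BJ)/def2-SVP in the gas phase. The home level gives a reaction energy that comes to 12.9 kcal/mol between the minima at the two ends of the path, in electronic energy at ωB97M-V/def2-TZVP//B3LYP-D3(BJ)/def2-SVP in the gas phase.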